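On seeing `N1([C@@H](CCC)C(NC[C@@H]2N=Cc3c[n:6]cnc23)=O)C(=O)CC1.[Br:8][CH2:7]C=C>>O=C(NC[C@H]1c2nc[n+:6](cc2C=N1)[CH2:7]C=C)[C@@H](N1CCC1=O)CCC.[Br-:8]`, the forecaster reasoned that two neutral molecules would become an ion pair and that charge separation would be costly. The drawing shows an SN2 attack on an alkyl halide by a pyridine-type ring nitrogen.

The substrate has a six-membered ring with two nitrogens, N6 among them, fused to a five-membered ring that holds a carbon-nitrogen double bond. Its side chain carries an amide, a propyl group and a four-membered lactam. In the allyl bromide, C7 carries Br8 and a vinyl group. The N6-C7 bond forms and the C7-Br8 bond breaks. In the product N6 carries the allyl group and a formal positive charge, and bromide is the anion.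

The forecaster argued that the second ring nitrogen and the imine-fused ring would pull density away from N6. It reasoned that N6 would be a weak nucleophile with a raised barrier. Against this, the neighbouring vinyl group should stabilise the trigonal carbon at the transition state. Bromide was expected to be a good leaving group with a fairly weak bond to carbon. The forecaster reasoned that long-range attraction between the two large partners would lower the barrier. The forecaster judged that the amide hydrogen would give bromide little direct help. The forecaster reasoned that costly charge separation should keep bromide departure moderate. The forming N6-C7 bond was expected to stay noticeably longer than its final length.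

A neural network potential named OrbMol v2 supplied the structures and energies. Counting starts at the isolated molecules, with gas-phase electronic energy, if nothing else is said. The computation returns a 27.4 kcal/mol barrier; the blind guess of 24.0 kcal/mol for the barrier came out 3.4 kcal/mol too low. One starting conformer stands behind the barrier.

Around C7 the computed structure has N6-C7-Br8 at 162° in the transition structure. The charges and the Wiberg bond orders were computed with GFN2-xTB. The two changing bonds show an N6-C7 bond order of 0.44 at the saddle point and a C7-Br8 bond order of 0.35.

For the new bond, the reference is an N6-C7 distance of 1.49 Å at the path's end. The computed saddle point has N6-C7 at 1.88 Å in the transition state; the forecast of 2.05 Å for N6-C7 came out 0.17 Å too long. On the bromide side, the reference is a C7-Br8 distance of 1.96 Å in the path's first minimum. Against it stands a C7-Br8 distance of 2.64 Å in the transition state; the forecast of 2.50 Å for C7-Br8 proved 0.14 Å too short. The potential was fitted to ωB97M-V/def2-TZVPD.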